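`C[N+:3](=[CH2:7])[N-:6]C(=O)C(F)(F)F.C/[CH:2]=[CH:8]\OC(F)(F)F>>C[N:3]1[CH2:7][C@H:2](C)[C@H:8](OC(F)(F)F)[N:6]1C(=O)C(F)(F)F`

`C[N+:3](=[CH2:7])[N-:6]C(=O)C(F)(F)F.C/[CH:2]=[CH:8]\CC#N>>C[N:3]1[CH2:7][C@H:2](C)[C@H:8](CC#N)[N:6]1C(=O)C(F)(F)F`

Read from left to right, both reactions drawn here are of one class: each is a 1,3-dipolar cycloaddition of an azomethine imine to an alkene.

Only one thing differs between the two drawings: the group on C8 of the alkene, a trifluoromethoxy group in the trifluoromethoxy member and a cyanomethyl group in the cyanomethyl member. In the trifluoromethoxy member, an oxygen joins that group to C8. In the cyanomethyl member, a methylene carbon does, and the cyano group stands on that carbon. The azomethine imine is the same molecule in both: a chain of C7, N3 and N6, with a methylene end at C7 double-bonded to N3. N3 carries a methyl group and the formal positive charge; N6 carries the formal negative charge and a trifluoroacetyl group. The alkene has its double bond between C2 and C8, and C2 carries a methyl group.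

The bond changes are the same in both members. C7-C2 forms and N6-C8 forms. C7-N3 drops to a single bond, and C2-C8 drops to a single bond. No bond breaks outright. The changed group sits directly on C8, an atom that gains a bond. Each product is a neutral five-membered ring of N3, C7, C2, C8 and N6, with the nitrogen-nitrogen bond of the azomethine imine inside it. The ring substituents stay where they were drawn, and C8 bears the trifluoromethoxy group in one product and the cyanomethyl group in the other.

Gaps of 1.0 kcal/mol or less are left uncalled; one set of geometries, from B3LYP-D3(BJ)/def2-SVP, serves both kinds of energy, and the harmonic frequencies come from there too; the numbers compared are barriers at B3LYP-D3(BJ)/def2-SVP in the gas phase; the two barriers have the same kind of zero: the separated molecules; zero-point-corrected means that the zero-point energy of the harmonic vibrations is added to the electronic energy.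

The barriers in electronic energy are 7.0 kcal/mol for the trifluoromethoxy member and 2.3 kcal/mol for the cyanomethyl member; the cyanomethyl member's is the lower by 4.7 kcal/mol.

In the zero-point-corrected energy the calculation gives 8.1 kcal/mol for the trifluoromethoxy member and 3.9 kcal/mol for the cyanomethyl member; the gap is 4.2 kcal/mol, and the lower barrier is the cyanomethyl member's.

The change from electronic energy to the zero-point-corrected energy moves the trifluoromethoxy member's barrier by +1.1 kcal/mol and the cyanomethyl member's by +1.6 kcal/mol: the gap (the cyanomethyl member's barrier less the trifluoromethoxy member's) goes from -4.7 kcal/mol to -4.2 kcal/mol and so moves by 0.5 kcal/mol.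

Among 66 counted pairs that 96 reactions of the class form, 1.6 kcal/mol is the median size of a barrier's move and 0.2 kcal/mol that of a gap's; eight of ten gaps move by 0.4 kcal/mol or less; among the 42 pairs with a called gap in electronic energy the order is the same in the zero-point-corrected energy for 42, the other way round for none and too close to call for none; this pair is one of those counted.

As for a further pair of this class, the gap in electronic energy stands for the gap in the zero-point-corrected energy, give or take 0.4 kcal/mol in eight cases of ten; against a gap's 0.2 kcal/mol, a barrier's own median move is 1.6 kcal/mol: twice as much or more; these numbers are on the change of the kind of energy alone, not on how true the harmonic treatment is.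

Worked on this pair: a move of 0.5 kcal/mol, beyond the allowance of 0.4 kcal/mol; the cyanomethyl member has the lower barrier in electronic energy and in the zero-point-corrected energy alike: the order holds.

How often such an estimate holds was counted on some computed cases of the class; for further cases it may hold less often.

On the same geometries the more reliable ωB97M-V/def2-TZVP gives electronic barriers of 14.1 kcal/mol for the trifluoromethoxy member and 9.8 kcal/mol for the cyanomethyl member.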